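Read the labels in `C[C@H:4]1[CH:3]=[C:1](c2cccc(Cl)c2)[CH2:6][N:8]=[N:5]1>>C/[CH:4]=[CH:3]\[C:1](c1cccc(Cl)c1)=[CH2:6].[N:8]#[N:5]`: C4 carries a methyl group, C1 carries a phenyl ring with a chlorine atom on it, and C6 is a methylene carbon. The ring on the left has six members. C4 is bonded to N5, C6 is bonded to N8, and a double bond joins N8 and N5 on one side of the ring, while a double bond joins C3 and C1 on the other. What has to change can be read from the right-hand side. C4-N5 breaks and C6-N8 breaks, and N8 and N5 leave as dinitrogen. C4-C3 rises to a double bond, C1-C6 rises to a double bond, N8-N5 rises to a triple bond, and C3-C1 drops to a single bond. As drawn, from left to right, this step is a retro-Diels-Alder loss of dinitrogen from a 3,6-dihydropyridazine to a diene.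

A sceptic asks next where the energies come from. The saddle point and the minima on both sides were optimised at B3LYP-D3(BJ)/def2-SVP, and each other level here is a single point on those structures. Three questions are open. How high is the barrier? What is the energy balance between the two sides of the arrow? And what do other levels report for that same saddle point?

The level is B3LYP-D3(BJ)/def2-SVP in the gas phase and the energies are given in electronic energy, unless something else is named; a barrier is counted from the reactant at its lowest located minimum. For the height of the step, the calculation gives a barrier in electronic energy above the reactant at its lowest located minimum at B3LYP-D3(BJ)/def2-SVP in the gas phase that comes to 13.9 kcal/mol. The balance of the two sides comes out as a -28.5 kcal/mol reaction energy in electronic energy between the separate, relaxed molecules of the two sides at B3LYP-D3(BJ)/def2-SVP in the gas phase.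

Does a number like this belong to one level alone? The test is to change the level and keep the structures. A second level brings a barrier in electronic energy above the reactant at its lowest located minimum at PBE0-D3(BJ)/def2-TZVP//B3LYP-D3(BJ)/def2-SVP in the gas phase that comes to 16.9 kcal/mol. How large is the gap to the starting value, and in which direction? Set against B3LYP-D3(BJ)/def2-SVP, PBE0-D3(BJ)/def2-TZVP//B3LYP-D3(BJ)/def2-SVP raises the barrier, counted from the reactant at its lowest located minimum, by 3.0 kcal/mol, both in electronic energy in the gas phase. For the balance of the two sides, the second level brings a -24.6 kcal/mol reaction energy in electronic energy between the separate, relaxed molecules of the two sides at PBE0-D3(BJ)/def2-TZVP//B3LYP-D3(BJ)/def2-SVP in the gas phase.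

One further level puts the same questions again. Its answer for the step is a barrier in electronic energy above the reactant at its lowest located minimum at ωB97X-D/6-311+G(d,p)//B3LYP-D3(BJ)/def2-SVP in the gas phase that comes to 18.1 kcal/mol, and for the two sides of the arrow it is a -30.9 kcal/mol reaction energy in electronic energy between the separate, relaxed molecules of the two sides at ωB97X-D/6-311+G(d,p)//B3LYP-D3(BJ)/def2-SVP in the gas phase. What remains to be known is the size and direction of this last gap. Set against B3LYP-D3(BJ)/def2-SVP, ωB97X-D/6-311+G(d,p)//B3LYP-D3(BJ)/def2-SVP raises the barrier, counted from the reactant at its lowest located minimum, by 4.2 kcal/mol, both in electronic energy in the gas phase.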